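`O=[C:4]1[CH2:7][CH:5]=[C:1](C2CC2)[C@@H:6](c2ccccc2)[O:2]1`

Two bonds have to break in this reaction, C7-C4 and C6-O2, and both lie in one ring. No bond joins two atoms that were apart in the reactant. The bonds that remain change their order instead: C7-C5 rises to a double bond, C1-C6 rises to a double bond, O2-C4 rises to a double bond, and C5-C1 drops to a single bond. The two fragments that come apart are carbon dioxide, made of C4, O2 and the carbonyl oxygen on C4, and a diene along the chain C7, C5, C1, C6. For the cyclopropyl member the change is written `O=[C:4]1[CH2:7][CH:5]=[C:1](C2CC2)[C@@H:6](c2ccccc2)[O:2]1>>O=[C:4]=[O:2].c1ccc(/[CH:6]=[C:1](/C2CC2)[CH:5]=[CH2:7])cc1`. Every reactant is a lactone with six ring atoms: an ester oxygen, a carbonyl carbon, a methylene carbon, two alkene carbons and a carbon that carries a phenyl group. Going round the ring, O2 is bonded to C4, C4 to C7, C7 to C5, C5 to C1 by the drawn double bond, C1 to C6, and C6 to O2. The phenyl group on C6 stays there and ends up at one terminus of the diene.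

One position varies, the group on C1. The cyclopropyl member is `O=[C:4]1[CH2:7][CH:5]=[C:1](C2CC2)[C@@H:6](c2ccccc2)[O:2]1`, the fluoro member `O=[C:4]1[CH2:7][CH:5]=[C:1](F)[C@@H:6](c2ccccc2)[O:2]1`, the ethyl member `CC[C:1]1=[CH:5][CH2:7][C:4](=O)[O:2][C@@H:6]1c1ccccc1`, the oxazol-2-yl member `O=[C:4]1[CH2:7][CH:5]=[C:1](c2ncco2)[C@H:6](c2ccccc2)[O:2]1`, the trifluoromethyl member `O=[C:4]1[CH2:7][CH:5]=[C:1](C(F)(F)F)[C@H:6](c2ccccc2)[O:2]1` and the chloro member `O=[C:4]1[CH2:7][CH:5]=[C:1](Cl)[C@H:6](c2ccccc2)[O:2]1`. C1 is neither of the two diene carbons that give up a ring bond, yet it stands between them in the chain: it is one bond from C6 and two bonds from C7, with C5 in between on that side. In the diene, the varied group sits on an inner carbon. The atom that joins the group to C1 divides the members into two sets. In the fluoro and chloro members a halogen atom sits directly on C1. In the other four a carbon atom does: the cyclopropyl and oxazol-2-yl groups are joined through a ring carbon, the ethyl group through a methylene carbon, and the trifluoromethyl group through a carbon that carries three fluorine atoms. The cyclopropyl group is a ring of three carbons, and the oxazol-2-yl group is a ring of five atoms.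

Three questions are open. How high is the barrier to this change, and how much does it vary with the group on C1? How far has each of the two breaking bonds come at the saddle point? And which other quantity changes from member to member along with the barrier?

What follows is electronic energy at ωB97M-V/def2-TZVP on geometries from B3LYP-D3(BJ)/def2-SVP in the gas phase wherever nothing else is named, with each barrier counted from the reactant at its lowest located minimum. The cyclopropyl and fluoro members make a natural starting pair, and in the calculation the barrier in electronic energy above the reactant at its lowest located minimum at ωB97M-V/def2-TZVP//B3LYP-D3(BJ)/def2-SVP in the gas phase for the cyclopropyl member, 48.2 kcal/mol, and that for the fluoro member, 47.8 kcal/mol, are about the same. A second pair is formed by the ethyl and oxazol-2-yl members, where the barrier in electronic energy above the reactant at its lowest located minimum at ωB97M-V/def2-TZVP//B3LYP-D3(BJ)/def2-SVP in the gas phase for the ethyl member, 46.7 kcal/mol, and that for the oxazol-2-yl member, 46.9 kcal/mol, are about the same. The remaining two members stand side by side as well: the barrier in electronic energy above the reactant at its lowest located minimum at ωB97M-V/def2-TZVP//B3LYP-D3(BJ)/def2-SVP in the gas phase for the trifluoromethyl member, 46.3 kcal/mol, is lower than that for the chloro member, 47.5 kcal/mol. Over all six members the calculation finds a range of 1.9 kcal/mol between the lowest and the highest value of the barrier in electronic energy above the reactant at its lowest located minimum at ωB97M-V/def2-TZVP//B3LYP-D3(BJ)/def2-SVP in the gas phase in the series.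

What does the saddle point look like? The bond orders are of Wiberg's kind, in the IAO basis and the charges are IAO charges, at B3LYP-D3(BJ)/def2-SVP. On the position along the path, the transition state is central in all six members. The two breaking bonds can be followed set by set. For the two members with a halogen on C1, the optimised structures have 1.75 Å for C7-C4 and 2.25 Å for C6-O2 at the transition state of the fluoro member and 1.78 Å for C7-C4 and 2.25 Å for C6-O2 at the transition state of the chloro member. The two members joined through a ring carbon have 1.78 Å for C7-C4 and 2.28 Å for C6-O2 at the transition state of the cyclopropyl member and 1.80 Å for C7-C4 and 2.22 Å for C6-O2 at the transition state of the oxazol-2-yl member. The remaining two members have 1.77 Å for C7-C4 and 2.28 Å for C6-O2 at the transition state of the ethyl member and 1.82 Å for C7-C4 and 2.23 Å for C6-O2 at the transition state of the trifluoromethyl member. Which of the two bonds has come further, for one member from each set? At the transition state of the fluoro member, C7-C4 is less advanced than C6-O2, and at the transition state of the trifluoromethyl member, C7-C4 is less advanced than C6-O2.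

C6 is the atom next to the carbon with the varied group, and it is also the atom that gives up its bond to O2. How does its charge at the saddle point vary from member to member? In rising order of the charge on C6 at the transition state: the fluoro member, 0.00 e; the chloro member, 0.03 e, and the cyclopropyl member, 0.03 e, and the ethyl member, 0.04 e, and the oxazol-2-yl member, 0.04 e, and the trifluoromethyl member, 0.05 e, about the same.

The remaining quantity belongs to the whole change, from the ring to the two fragments. In rising order of the reaction energy in electronic energy between the separate, relaxed molecules of the two sides at ωB97M-V/def2-TZVP//B3LYP-D3(BJ)/def2-SVP in the gas phase: the fluoro member, -1.0 kcal/mol; the chloro member, 0.8 kcal/mol; the trifluoromethyl member, 2.0 kcal/mol; the ethyl member, 3.1 kcal/mol, and the cyclopropyl member, 3.8 kcal/mol, about the same; the oxazol-2-yl member, 5.0 kcal/mol. Does the reaction energy go along with the barrier here? Among the six members, in four of the five pairs that differ in both, the lower barrier in electronic energy above the reactant at its lowest located minimum at ωB97M-V/def2-TZVP//B3LYP-D3(BJ)/def2-SVP in the gas phase goes with the higher reaction energy between the separate, relaxed molecules of the two sides, in the other one with the lower; in one further pair the barrier differs though the reaction energy does not.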